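Take the reactant end of the path, before any bond has started to change. The species there is `[BH3-]/[O+]=C/c1ccc(C(F)(F)F)cc1`, and the step as a whole, with labels on the reacting atoms, is `FC(F)(F)c1ccc(/[CH:4]=[O+:9]/[BH3-:8])cc1>>FC(F)(F)c1ccc([CH2:4][O:9][BH2:8])cc1`. As drawn, from left to right, this step is a hydride shift from boron to carbon in the Lewis adduct of a borane and a carbonyl compound.

The reactant is one molecule built from two partners, a borane and a benzaldehyde, joined through the carbonyl oxygen O9. Its drawing carries two formal charges: plus on O9 and minus on the boron B8. B8 bears three hydrogens, and H8 is the one of these that moves; the other two stay on B8 in the product as drawn. O9 has a single bond to B8 and a double bond to C4, so the reacting atoms form a chain running H8, B8, O9, C4. C4 is the aldehyde carbon. It bears one unnamed hydrogen and is attached directly to a benzene ring, and that ring carries a trifluoromethyl group para to C4. Hydrogen is the one kind of substituent on B8, and hydrogen and the ring are the substituents on C4 beyond O9.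

The product, `[BH2:8][O:9][CH2:4]c1ccc(C(F)(F)F)cc1`, has no formal charges. C4 now bears two hydrogens, the former H8 and the one it had from the outset, along with the benzene ring and O9. O9 has two single bonds, to C4 and to B8. B8 keeps its two remaining hydrogens and its bond to O9.

Between these two structures, one bond forms and one breaks. H8-C4 forms. B8-H8 breaks. C4-O9 drops to a single bond. B8-O9 is drawn as a single bond at both ends of the step, and the drawings alone give it no change to report. H8 therefore travels from B8 to C4, which lies two bonds from B8 along the chain through O9. The formal charges on O9 and B8 disappear in the same step. The benzene ring and the trifluoromethyl group appear unchanged on both sides of the arrow, and every bond that the step alters lies within the four atoms H8, B8, O9 and C4.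

Energies are electronic, at B3LYP-D3(BJ)/def2-SVP in the gas phase, counted from the minimum at the reactant end of the path; how far a bond has come means the share made of its change in Wiberg bond order between the path's two ends. The step has a barrier of 15.6 kcal/mol and a reaction energy of -33.2 kcal/mol. At the saddle point H8-C4 measures 2.02 Å (bond order 0.09) and B8-H8 measures 1.25 Å (bond order 0.83). There the two forming and breaking bonds have come 12% of their way on the mean; in its class, 85 steps computed alike, the median is 10% and eight of ten lie between 4% and 14%: this step lies inside that span. Of these steps the half with a reaction energy of -37.5 kcal/mol or under has its saddle points at a median of 12%, the other half at 10%: 2 points apart, the more downhill half the further along, but step by step the tie is weak (a correlation of -0.16 between reaction energy and progress; short of -0.50): in this class the two halves do not part clearly; this step is of the less downhill half. Its class beside two others computed alike, in the order of their median reaction energies; each gives that median and the median of how far the bonds have come at the saddle points: this step's class, 85 steps: -37.5 kcal/mol, 10%; a transfer of two hydrogens from an amine borane to an imine, 53 steps: -19.8 kcal/mol, 38%; an electrocyclic ring opening of a cyclobutenone to a vinylketene, 697 steps: -1.1 kcal/mol, 59%. A next step of this step's class has 6 points to allow for around the class's median: eight of ten or more of its steps keep within that.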